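Here is the step on the board: `C1(c2[c:3]([O-:6])c(c(cc2O[C@H](c2ccc(c(OC)c2)OC)C1)OC)OC)=O.[CH3:1][Cl:5]>>c1(c(cc([C@@H]2CC(=O)c3[c:3]([O:6][CH3:1])c(OC)c(cc3O2)OC)cc1)OC)OC.[Cl-:5]`. Let us read the drawn structures before anything else. C3 is a carbon of the benzene ring, and it carries O6, the atom with the formal negative charge. One ring neighbour of C3 bears a methoxy group, and the other bears the ketone carbonyl of the second ring. C1 carries three hydrogens and the chlorine Cl5, and no other group. In kind, the step is an SN2 attack on an alkyl halide by an aryloxide. One bond forms, O6-C1, and one breaks, C1-Cl5. We can write down the bond that has to break as it stands on the left: the chloromethane has C1-Cl5 of length 1.80 Å at the path's reactant end. How long are the two reacting bonds at the saddle point? The computed structure shows an O6-C1 separation of 2.01 Å and C1-Cl5 at 2.27 Å at the saddle; for comparison we note O6-C1 of length 1.45 Å at the path's product end. A word on our terms: Wiberg bond orders and charges come from GFN2-xTB. How far has each bond changed at the transition state? Here we find O6-C1 with a bond order of 0.36 at the transition state and C1-Cl5 with a bond order of 0.50. And what of C3-O6, which is drawn single on both sides? Our number for it is C3-O6 with a bond order of 1.38. Which partner gives electrons, and which receives them? In the calculation, the substrate has given up charge at the saddle point, and the chloromethane has taken up charge at the saddle point. That leaves one question for us: how high is the barrier? Both energies and geometries rest on the neural network potential OrbMol v2. Energies are gas-phase free energy (Grimme's treatment of low modes, 298 K, 1 atm), counted from the two partners' complex, unless noted. For this step we arrive at an 18.1 kcal/mol barrier. The path was followed from a single initial conformer. The potential aims to copy ωB97M-V with def2-TZVPD.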